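All the forecaster could see were the structures, the bonds that change, the level and the medium; no number of the calculation was in view. The reaction as drawn is `C/[CH:7]=[CH:3]/[CH:9]=[O:5].CCO[CH:4]=[C:6](C)C>>CCO[C@@H:4]1[O:5][CH:9]=[CH:3][C@@H:7](C)[C:6]1(C)C`. As drawn, from left to right, this step is a hetero-Diels-Alder reaction of a heterodiene with an alkene. Partner A is `C/[CH:7]=[CH:3]/[CH:9]=[O:5]`, which bears C3, O5, C7 and C9, and partner B is `CCO[CH:4]=[C:6](C)C`, which bears C4 and C6.

Reading the drawing the way a synthetic chemist reads a scheme, the ethoxy group sits on C4, two methyl groups on C6 and one methyl group on C7. The product is a six-membered ring of O5, C9, C3, C7, C6 and C4. As drawn, C7-C6 and O5-C4 are new bonds, C3-C9 rises to a double bond, and C7-C3, C9-O5 and C6-C4 each drop to a single bond.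

From the structures one would expect partner A to supply four atoms of the ring and partner B two. The forecaster reasoned that the carbonyl group would leave C7 short of electrons. It reasoned that the ethoxy group would push electrons onto C6. The forecaster expected the bond between these two carbons to be well on its way at the saddle point. The forecaster argued that O5 would be a weak nucleophile until that carbon bond had developed. It expected O5-C4 to trail behind and to stay long. The forecaster thought that the quaternary centre built at C6 and the methyl group on C7 would add somewhat to the cost. It guessed a barrier above the complex of the two partners and a length for each of the two forming bonds. The forecaster concluded from the long oxygen-carbon distance and the partial carbon-carbon bonding that the saddle point would lie early on the path.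

Now the calculation. The optimised saddle point has a single imaginary frequency of 430i cm-1, and the path runs in one stage. The transition state is exo, and the reacting atoms form a ring of six atoms.

Take the new carbon-carbon bond: the structure has C7-C6 at 2.06 Å at the transition state, against C7-C6 at 1.56 Å at the product end of the path. The blind forecast of 2.15 Å for C7-C6 at the transition state turned out 0.09 Å too long, which counts as a hit. The carbon-oxygen bond comes out with O5-C4 at 2.21 Å, against O5-C4 at 1.42 Å at the product end of the path. The blind forecast of 2.75 Å for O5-C4 at the transition state turned out 0.54 Å too long.

Distances alone leave the bonding open, and a chemist wants the bond orders too. By bond order is meant the Wiberg bond order in the IAO basis, by charge the IAO charge, at B3LYP-D3(BJ)/def2-SVP. At the saddle point, the bond order of C7-C6 at the transition state, 0.49, is larger than that of O5-C4, 0.24. Within partner A, the structure shows a bond order of 1.42 for C3-C9 at the transition state, a bond order of 1.32 for C7-C3 and a bond order of 1.48 for C9-O5. Partner B shows a bond order of 1.30 for C6-C4. C7-C6 has covered 51% of the way to its product bond order, and O5-C4 has covered 26% of the way to its product bond order. On average the two forming bonds stand at 39% of their change in bond order. On the position of the saddle point, the blind forecast that the transition state would be early holds: the saddle point is early.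

Turning to the motion across the saddle point, C7-C6 makes up 74% of the stretching of the two forming bonds in the imaginary mode. Between the partners, partner B has given up 0.31 e of charge at the transition state, and partner A has taken up 0.31 e of charge at the transition state. Among the frontier orbitals of the two molecules, the gap from the HOMO of partner B to the LUMO of partner A at B3LYP-D3(BJ)/def2-SVP, 3.9 eV, is smaller than the gap from the HOMO of partner A to the LUMO of partner B at B3LYP-D3(BJ)/def2-SVP, 7.9 eV.

That leaves the price of the step. For the energies, unless the sentence names something else, read every energy as electronic energy with zero-point energy at ωB97M-V/def2-TZVP on geometries from B3LYP-D3(BJ)/def2-SVP in the gas phase and every barrier as measured from the complex of the two partners. Bending the two molecules into shape is the first bill to read: the electronic distortion energy of partner A at B3LYP-D3(BJ)/def2-SVP in the gas phase, 22.0 kcal/mol, is larger than that of partner B, 17.8 kcal/mol. The 22.0 kcal/mol of electronic energy to distort partner A, the 17.8 kcal/mol of electronic energy to distort partner B and the electronic interaction energy of -25.2 kcal/mol between them add up to the barrier of 14.6 kcal/mol in electronic energy above the separated molecules at B3LYP-D3(BJ)/def2-SVP in the gas phase. The step as a whole comes with a -23.1 kcal/mol reaction energy between the minima at the two ends of the path, in electronic energy with zero-point energy at ωB97M-V/def2-TZVP//B3LYP-D3(BJ)/def2-SVP in the gas phase. The climb itself is a 26.8 kcal/mol barrier above the complex of the two partners, in electronic energy with zero-point energy at ωB97M-V/def2-TZVP//B3LYP-D3(BJ)/def2-SVP in the gas phase. The blind forecast of 17.0 kcal/mol for the barrier in electronic energy with zero-point energy above the complex of the two partners at ωB97M-V/def2-TZVP//B3LYP-D3(BJ)/def2-SVP in the gas phase turned out 9.8 kcal/mol too low.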